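`[H]/[N:2]=[O+:8]/[N:3]=[C:4](/[O-])[C:9](=O)O`

Two bonds carry this rearrangement: N2-C9 forms and C9-C4 breaks. The labelled reaction is `[H]/[N:2]=[O+:8]/[N:3]=[C:4](/[O-])[C:9](=O)O>>O=[C:9](O)[NH:2][O:8][N:3]=[C:4]=O`. In the reactant `[H]/[N:2]=[O+:8]/[N:3]=[C:4](/[O-])[C:9](=O)O` the carboxyl carbon C9 is attached to C4, which also bears the anionic oxygen and is doubly bonded to N3. N3 is joined to the cationic oxygen O8, and O8 in turn is doubly bonded to N2, the nitrogen that carries the hydrogen. In the product `O=[C:9](O)[NH:2][O:8][N:3]=[C:4]=O` the carboxyl group stands on N2. The chain N2, O8, N3 is drawn there with single bonds only, and C4 has become the middle carbon of a cumulated end group, doubly bonded to N3 on one side and to its oxygen on the other. The carboxyl group thus travels from one end of the chain C4, N3, O8, N2 to the other end, and the reacting atoms close a ring of five atoms at the transition state, made up of C9 and the four atoms of that chain.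

The drawn structures leave several matters open. How high does the path go? Where on it does the transition state lie? How long are the two changing bonds near the top, and what remains of the old bond once the energy has passed below the starting level? Is there any resting place on the way?

Two conventions are needed for what comes next. For the energies, what follows is electronic energy at B3LYP-D3(BJ)/def2-SVP in the gas phase wherever nothing else is named, with each barrier counted from the minimum at the reactant end of the path. For the bonding, the bond orders are of Wiberg's kind, in the IAO basis.

The place to look near the top of the path is C9, held between the carbon it leaves and the nitrogen it goes to. In the calculation, 25% into the stretch of the path in which the bonds change, the electronic energy at B3LYP-D3(BJ)/def2-SVP in the gas phase stands at 16.3 kcal/mol above the minimum at the reactant end of the path; N2-C9 is 2.06 Å long (bond order 0.33), C9-C4 is 1.90 Å long (0.47). As for the saddle point itself, the transition state lies at 27% of the stretch of the path in which the bonds change, and judged by how far the bond changes have come, the transition state is central. The climb comes out as a 16.6 kcal/mol barrier in electronic energy above the minimum at the reactant end of the path at B3LYP-D3(BJ)/def2-SVP in the gas phase. On the same geometries the second level yields a 17.3 kcal/mol barrier in electronic energy above the minimum at the reactant end of the path at ωB97M-V/def2-TZVP//B3LYP-D3(BJ)/def2-SVP in the gas phase.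

For each of the two bonds the computed path also marks a midpoint of its own change. C9-C4 is half changed at 27% of the stretch of the path in which the bonds change. N2-C9 is half changed at 35% of that stretch. On the question of a resting place, the path has a single stage.

Beyond the saddle point the thing to watch is again the pair of distances from C9, now with the energy read against the starting minimum. At the next point considered, 51% into the stretch of the path in which the bonds change, the electronic energy at B3LYP-D3(BJ)/def2-SVP in the gas phase stands at 6.2 kcal/mol below the minimum at the reactant end of the path; N2-C9 is 1.73 Å long (bond order 0.76), C9-C4 is 2.33 Å long (0.06).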